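Start with the groups. In `C1CC1[N+:2](=[CH2:7])[O-:8]` the nitrogen N2 carries a cyclopropyl ring, the oxygen O8 and a methylene carbon, C7. N2 bears the formal plus charge and O8 the formal minus charge. In `C/[CH:5]=[CH:3]/C=O` the two carbons of the double bond are C5 and C3: C5 has a methyl group and one hydrogen, C3 has an aldehyde group and one hydrogen, and the methyl and the aldehyde stand trans across the double bond. The product as drawn is `C[C@H:5]1[O:8][N:2](C2CC2)[CH2:7][C@@H:3]1C=O`. The step drawn here, read from left to right, is a 1,3-dipolar cycloaddition of a nitrone to an alkene.

Two bonds form. C7-C3 joins the methylene carbon to the carbon bearing the aldehyde group, and O8-C5 joins the oxygen to the carbon bearing the methyl group. The double bond C7-N2 drops to a single bond, and the double bond C3-C5 drops to a single bond. N2-O8 is drawn as a single bond on both sides of the arrow. The cyclopropyl ring, the methyl group and the aldehyde group have no bond of their own on the list of changes. At the saddle point C7, N2, O8, C5 and C3 form a ring of five atoms, and the transition state is exo, with the aldehyde's carbonyl group s-trans to the reacting double bond C3-C5. What is new in the product is a saturated five-membered ring, an isoxazolidine, with the formal charges gone: N2 is neutral, C5 now bears O8 alongside its methyl group, C3 now bears C7 alongside its aldehyde group, and C5 and C3 are both stereocentres.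

On geometries from B3LYP-D3(BJ)/def2-SVP throughout: electronic energies in the gas phase, with barriers from the separated molecules. From M06-2X/def2-TZVP to ωB97M-V/def2-TZVP this step's barrier goes from 13.3 kcal/mol to 12.6 kcal/mol: by -0.7 kcal/mol. The 299 steps of its class computed alike show -0.7 kcal/mol in the median for that change, eight of ten between -1.3 kcal/mol and -0.2 kcal/mol: this step lies inside that span. A next step of this class computed alike: its barrier at M06-2X/def2-TZVP plus the class's median, give or take 0.6 kcal/mol, is what to expect at ωB97M-V/def2-TZVP: it held in eight of ten or more of these steps. On this step itself 13.3 kcal/mol with the median added gives 12.6 kcal/mol, 0.0 kcal/mol from the 12.6 kcal/mol at ωB97M-V/def2-TZVP: within that allowance; without the median added the miss is 0.7 kcal/mol; this step is itself among the 299 steps counted.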